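The problem as set: for `[NH:6]=[CH2:2].CC[C:5](O)([OH:1])[CH2:3]N>>CC[C:5](O)=[O:1].N[CH2:3][CH2:2][NH2:6]`, how high is the barrier, and what is the reaction energy? The answer is wanted in the following convention. Bond orders (Wiberg, IAO basis) and IAO charges are ours, at B3LYP-D3(BJ)/def2-SVP on the geometries of the RGD1 data set. The saddle point and the energies are that set's own: electronic energies at B3LYP-D3/TZVP in the gas phase, each side as the set optimised it, each molecule on its own. The set assigned the saddle point to this reaction with a trained classifier, and it reports no path followed from it at a DFT level.

I begin with the structures. One reactant is the imine `[CH2:2]=[NH:6]`, the other is `CC[C:5](O)([OH:1])[CH2:3]N`, which bears two hydroxyl groups on C5. The products are `CC[C:5](=[O:1])O` and `N[CH2:3][CH2:2][NH2:6]`. I list the changes. C2-C3 forms and N6-H1 forms. C3-C5 breaks and H1-O1 breaks. The reacting atoms O1, H1, N6, C2, C3 and C5 close a ring of six at the saddle point. That fixes the kind of transition state.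

Now the height. The forecaster reasoned that C3 would be handed over as a poor, unstabilised alkyl nucleophile, which should keep the barrier up. It reasoned that the second hydroxyl group on C5 should ease the cleavage. The basic nitrogen and the energy released were expected to bring the barrier down further. For the geometry, the forecaster reasoned that handing an alkyl carbon from one carbon to another should force both partial bonds to be long. It expected the carbon transfer to be somewhat early, so that the forming bond should be the longer of the two.

I commit to the energies. The computed climb is a barrier of 46.5 kcal/mol above the separate reactants. On this height: the blind forecast of 40.0 kcal/mol for the barrier came out 6.5 kcal/mol too low. Next to it stands a reaction energy that comes to -24.2 kcal/mol. For the way back the calculation has a 70.7 kcal/mol reverse barrier above the separate products.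

Now the two carbon-carbon contacts. The optimised saddle point has a C2-C3 distance of 2.55 Å at the transition state and a C3-C5 distance of 2.15 Å. The forecast of 2.30 Å for C2-C3 came out 0.25 Å too short. As for the breaking bond, the forecast of 2.10 Å for C3-C5 came out 0.05 Å too short, which counts as a hit. How far has each come? In bond order, C2-C3 has made 24% of its change in bond order, and C3-C5 has made 54% of its change in bond order.

In short: a barrier of 46.5 kcal/mol above the separate reactants at B3LYP-D3/TZVP; a reaction energy of -24.2 kcal/mol at B3LYP-D3/TZVP. A second calculation, at the more reliable ωB97M-V/def2-TZVP//B3LYP-D3(BJ)/def2-SVP and with each molecule at its lowest located minimum, gives this step a forward barrier of 58.7 kcal/mol.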